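Question: for the fragmentation `C[C@@H]1[N:6]([CH2:2][C:7]#[N:3])[CH2:1]1>>C[C@@H]1[N:6]=[CH:1]1.[NH:3]=[C:7]=[CH2:2]`, which bonds change, and how high is the barrier at each of the levels applied to the same stationary points?

Answer. Two bonds break: C1-H1 breaks, and N6-C2 breaks. One bond is new: N3-H1 forms. The other changes can be read from the drawn structures. C1-N6, a single bond of the three-membered ring in the reactant, rises to a double bond. C2-C7, the link between the methylene group and the cyano carbon, rises to a double bond. C7-N3, the triple bond of the cyano group, drops to a double bond.

The reactant `C[C@H]1[CH2:1][N:6]1[CH2:2][C:7]#[N:3]` carries the cyanomethyl group on the ring nitrogen N6. The hydrogen H1 stands on the ring carbon C1, next to N6. It travels to the nitrile nitrogen N3, and the molecule parts into `C[C@H]1[CH:1]=[N:6]1` and `[CH2:2]=[C:7]=[NH:3]`. Going round the reacting atoms gives C1, H1, N3, C7, C2 and N6, so at the saddle point they form a ring of six atoms. The methyl-bearing carbon of the small ring takes no part in the list of changing bonds.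

The saddle point and the minima on both sides were optimised at B3LYP-D3(BJ)/def2-SVP. The other levels are single points on those geometries. Two things are open. How high is the climb at the level of the geometries? How does the number move when another level is applied to the same stationary points?

The convention comes before any energy: barriers are counted from the minimum at the reactant end of the path; unless something else is named they are given in electronic energy, in the gas phase, at B3LYP-D3(BJ)/def2-SVP.

For the barriers, the calculation gives the following answer: with the saddle point and the minima on both sides kept as optimised at B3LYP-D3(BJ)/def2-SVP, the barrier in electronic energy above the minimum at the reactant end of the path in the gas phase comes to 65.7 kcal/mol at B3LYP-D3(BJ)/def2-SVP, 66.7 kcal/mol at B3LYP/def2-SVP and 73.4 kcal/mol at ωB97M-V/def2-TZVP.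

The reaction energies are a separate matter. At the level of the geometries the calculation gives a reaction energy of 45.9 kcal/mol in electronic energy between the minima at the two ends of the path at B3LYP-D3(BJ)/def2-SVP in the gas phase. The same level taken with its dispersion term removed gives a reaction energy of 44.5 kcal/mol in electronic energy between the minima at the two ends of the path at B3LYP/def2-SVP//B3LYP-D3(BJ)/def2-SVP in the gas phase. The third level gives a reaction energy of 46.7 kcal/mol in electronic energy between the minima at the two ends of the path at ωB97M-V/def2-TZVP//B3LYP-D3(BJ)/def2-SVP in the gas phase.

What remains is the shift of the barrier against the level of the geometries, and here the calculation finds that going from B3LYP-D3(BJ)/def2-SVP to ωB97M-V/def2-TZVP//B3LYP-D3(BJ)/def2-SVP, in electronic energy in the gas phase, raises the barrier, counted from the minimum at the reactant end of the path, by 7.7 kcal/mol.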